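Look at `Cl/[CH:8]=[CH:1]/[CH:6]=[CH2:3].Fc1cccc(C[CH:2]=[O:7])c1>>Fc1cccc(C[C@H:2]2[CH2:3][CH:6]=[CH:1][C@H:8](Cl)[O:7]2)c1`: chlorine sits on C8 at one end of the diene, and C3 at the other end is a bare methylene end. The carbonyl carbon C2 carries a methylene link to a fluorophenyl ring, and O7 is the carbonyl oxygen.

As drawn, from left to right, this step is a hetero-Diels-Alder reaction of a diene with a heterodienophile.

Which bonds must change? C3-C2 forms and C8-O7 forms. C2-O7 drops to a single bond, C3-C6 drops to a single bond, C1-C8 drops to a single bond, and C6-C1 rises to a double bond. The product has a six-membered ring holding O7, with chlorine on C8 and the fluorobenzyl group on C2.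

How hard should this be? The forecaster reasoned that the carbonyl would be a poor two-atom partner unless the diene or the aldehyde were activated. It reasoned that chlorine on C8 would do little to activate the diene. The forecaster thought the methylene would insulate the fluorophenyl ring from the aldehyde. It expected a hard climb.

What should the step release? The forecaster reasoned that swapping two pi bonds for two sigma bonds would pay. It expected the loss of the carbonyl double bond to temper that gain. It expected the products to lie below the reactants.

How high is the barrier? What follows is electronic energy at ωB97M-V/def2-TZVP on geometries from B3LYP-D3(BJ)/def2-SVP in the gas phase, with each barrier counted from the separated molecules, wherever nothing else is named. The calculation finds a 23.1 kcal/mol barrier above the separated molecules, in electronic energy at ωB97M-V/def2-TZVP//B3LYP-D3(BJ)/def2-SVP in the gas phase. The blind forecast of 30.0 kcal/mol for the barrier in electronic energy above the separated molecules at ωB97M-V/def2-TZVP//B3LYP-D3(BJ)/def2-SVP in the gas phase was 6.9 kcal/mol too high.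

What happens when the kind of energy changes? First comes a 25.4 kcal/mol barrier above the separated molecules, in electronic energy with zero-point energy at ωB97M-V/def2-TZVP//B3LYP-D3(BJ)/def2-SVP in the gas phase. The enthalpy of activation is the enthalpy difference between the saddle point and the starting molecules, with vibrational and thermal energy included. Next comes a 24.2 kcal/mol barrier above the separated molecules, in enthalpy at ωB97M-V/def2-TZVP//B3LYP-D3(BJ)/def2-SVP in the gas phase. The step to free energy brings a 39.8 kcal/mol barrier above the separated molecules, in free energy (harmonic, 1 atm) at ωB97M-V/def2-TZVP//B3LYP-D3(BJ)/def2-SVP in the gas phase. The treatment of the low modes changes that to a 40.2 kcal/mol barrier above the separated molecules, in free energy (low modes after Grimme, 1 atm) at ωB97M-V/def2-TZVP//B3LYP-D3(BJ)/def2-SVP in the gas phase. A new standard state leaves a 37.9 kcal/mol barrier above the separated molecules, in free energy (harmonic, 1 M) at ωB97M-V/def2-TZVP//B3LYP-D3(BJ)/def2-SVP in the gas phase, and its low-mode counterpart is a 38.4 kcal/mol barrier above the separated molecules, in free energy (low modes after Grimme, 1 M) at ωB97M-V/def2-TZVP//B3LYP-D3(BJ)/def2-SVP in the gas phase.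

From where is the climb counted? The minimum at the reactant end of the path offers a second zero, and from it the computed saddle point stands at a 25.5 kcal/mol barrier above the complex of the two partners, in electronic energy at ωB97M-V/def2-TZVP//B3LYP-D3(BJ)/def2-SVP in the gas phase. That same zero yields a 30.9 kcal/mol barrier above the complex of the two partners, in free energy (harmonic, 1 atm) at ωB97M-V/def2-TZVP//B3LYP-D3(BJ)/def2-SVP in the gas phase. Counted from the complex of the two partners the barrier in electronic energy at B3LYP-D3(BJ)/def2-SVP in the gas phase is 4.8 kcal/mol higher than counted from the separated molecules. One caution: in a basis of this size each partner borrows the other's basis functions once the two are close, which lowers the complex and the transition state by a few kcal/mol against the separated molecules (basis-set superposition).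

Where does the step lead? The path ends with a reaction energy of -31.2 kcal/mol between the minima at the two ends of the path, in electronic energy at ωB97M-V/def2-TZVP//B3LYP-D3(BJ)/def2-SVP in the gas phase. The geometry level reports a reaction energy of -29.2 kcal/mol between the minima at the two ends of the path, in electronic energy at B3LYP-D3(BJ)/def2-SVP in the gas phase. The relaxed molecules show a reaction energy of -33.5 kcal/mol between the separate, relaxed molecules of the two sides, in electronic energy at ωB97M-V/def2-TZVP//B3LYP-D3(BJ)/def2-SVP in the gas phase. The blind forecast of -15.0 kcal/mol for the reaction energy in electronic energy between the separate, relaxed molecules of the two sides at ωB97M-V/def2-TZVP//B3LYP-D3(BJ)/def2-SVP in the gas phase was 18.5 kcal/mol too high.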